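Look at the step as drawn: `[CH:9]#[N+:5][NH-:8].COC[C:2]#[N:3]>>COC[c:2]1[nH:8][n:5][cH:9][n:3]1`. Two bonds have to be made, C9-N3 and N8-C2, and neither side of the arrow asks for a bond to be broken outright. What happens to the rest? C9-N5 and N3-C2 are triple bonds on the left, and on the right both belong to the new ring. Follow the atoms round: C2, N8, N5, C9, N3, and you are back at C2, so the product has a ring of five atoms. The methoxymethyl group stays on C2, and the hydrogen stays on N8.

The step drawn here, read from left to right, is a 1,3-dipolar cycloaddition of a nitrile imine to a nitrile.

The saddle point, where the reacting atoms form a ring of five atoms, and the minima on both sides were optimised at B3LYP-D3(BJ)/def2-SVP in the gas phase. Every other level you will meet here is a single point on those structures. So what do you want to ask? How high is the barrier at the geometry's own level? What number does each of the other levels give? And what becomes of the reaction energy from level to level?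

One convention comes first: barriers are counted from the separated molecules; unless something else is named they are given in electronic energy, in the gas phase, at B3LYP-D3(BJ)/def2-SVP. How high is the saddle point, then? The step faces a barrier of 4.4 kcal/mol in electronic energy above the separated molecules at B3LYP-D3(BJ)/def2-SVP in the gas phase.

Now the single points, one functional after another and one basis set after another. The step shows a barrier of 8.0 kcal/mol in electronic energy above the separated molecules at B3LYP/6-31G(d)//B3LYP-D3(BJ)/def2-SVP in the gas phase. Its partner with the other basis set carries a barrier of 8.6 kcal/mol in electronic energy above the separated molecules at B3LYP/def2-SVP//B3LYP-D3(BJ)/def2-SVP in the gas phase. With the dispersion term on the first of these, you find a barrier of 3.8 kcal/mol in electronic energy above the separated molecules at B3LYP-D3(BJ)/6-31G(d)//B3LYP-D3(BJ)/def2-SVP in the gas phase. One level is left, with a functional and a basis set of its own, and there the calculation arrives at a barrier of 5.6 kcal/mol in electronic energy above the separated molecules at PBE0-D3(BJ)/def2-TZVP//B3LYP-D3(BJ)/def2-SVP in the gas phase.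

Now the two ends of the step. Taking the levels in the same order, you meet a reaction energy of -80.0 kcal/mol in electronic energy between the separate, relaxed molecules of the two sides at B3LYP/6-31G(d)//B3LYP-D3(BJ)/def2-SVP in the gas phase. Next stands a reaction energy of -81.0 kcal/mol in electronic energy between the separate, relaxed molecules of the two sides at B3LYP/def2-SVP//B3LYP-D3(BJ)/def2-SVP in the gas phase. The pair with the dispersion term carries a reaction energy of -83.5 kcal/mol in electronic energy between the separate, relaxed molecules of the two sides at B3LYP-D3(BJ)/6-31G(d)//B3LYP-D3(BJ)/def2-SVP in the gas phase, and beside it stands a reaction energy of -84.5 kcal/mol in electronic energy between the separate, relaxed molecules of the two sides at B3LYP-D3(BJ)/def2-SVP in the gas phase. The remaining level has a reaction energy of -89.5 kcal/mol in electronic energy between the separate, relaxed molecules of the two sides at PBE0-D3(BJ)/def2-TZVP//B3LYP-D3(BJ)/def2-SVP in the gas phase.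

How do the barriers stand against the geometry's own level? In electronic energy in the gas phase, the change from B3LYP-D3(BJ)/def2-SVP to B3LYP/6-31G(d)//B3LYP-D3(BJ)/def2-SVP raises the barrier, counted from the separated molecules, by 3.6 kcal/mol. Then the dispersion term, taken by itself: at B3LYP-D3(BJ)/def2-SVP, in electronic energy, the D3(BJ) dispersion term lowers the barrier, counted from the separated molecules, by 4.2 kcal/mol. Where the basis set alone changes, in electronic energy in the gas phase, the change from B3LYP-D3(BJ)/def2-SVP to B3LYP-D3(BJ)/6-31G(d)//B3LYP-D3(BJ)/def2-SVP moves the barrier, counted from the separated molecules, by 0.6 kcal/mol, which counts as about the same. And for the remaining level, in electronic energy in the gas phase, the change from B3LYP-D3(BJ)/def2-SVP to PBE0-D3(BJ)/def2-TZVP//B3LYP-D3(BJ)/def2-SVP raises the barrier, counted from the separated molecules, by 1.2 kcal/mol. Outside that comparison, ωB97M-V/def2-TZVP, which benchmarks usually find more accurate, gives this step a reaction energy of -86.4 kcal/mol on the same geometries.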